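A methyl group sits on each of the two carbons that react in `[H]/N=[CH:7]\C.C=[C:3](C)[NH:9]N>>[H]/N=[C:7](\C)[C:3](=C)C.N[NH2:9]`. A carbon-carbon bond forms, a hydrogen-nitrogen bond forms, a carbon-hydrogen bond breaks and a carbon-nitrogen bond breaks: this step and the other members of its class, steps that start from two molecules, taken from a public data set and computed anew, share this pattern of bonds. The class takes in which changing bonds share an atom and leaves out all else in a structure; in size the members go up to 10 non-hydrogen atoms.

In `[H]/N=[CH:7]\C`, a small imine, C7 carries that methyl group and H7 and is double-bonded to a nitrogen bearing one hydrogen. In `C=[C:3](C)[NH:9]N`, a hydrazine with an alkenyl group on one nitrogen, C3 carries its methyl group, a methylene end through a double bond, and N9; N9 in turn bears one hydrogen and a terminal amino group. C7-H7 breaks and N9-H7 forms, which transfers H7 from carbon to nitrogen. N9-C3 breaks and C3-C7 forms, which transfers C3 from nitrogen to carbon. C3, C7, H7 and N9 each take part in two of the four changing bonds, and at the saddle point these atoms form a ring of four atoms. The new bonds give `[H]/N=[C:7](\C)[C:3](=C)C`, where C7 now bears C3 in the place of H7 and C3 bears C7 in the place of N9, beside hydrazine, `N[NH2:9]`, where N9 bears the former H7 in the place of C3. In the first of these, C3-C7 joins the carbon of the imine to the carbon of the alkene, with a double bond on either side of it.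

Both barriers count from the separated molecules, at B3LYP-D3(BJ)/def2-SVP, with geometries and harmonic frequencies of that level, as ideal gases at 298.15 K and 1 atm each; in this class two molecules meet at the saddle point. A Gibbs free energy of activation adds to the electronic barrier the changes in zero-point energy, thermal enthalpy and, times minus the temperature, entropy. The electronic barrier of this step, 66.5 kcal/mol, becomes 78.7 kcal/mol in free energy: the correction amounts to +12.2 kcal/mol. Two molecules become one unit at the saddle point, so free motion turns into vibration: the entropy term alone comes to +12.7 kcal/mol. In the 130 steps counted for this class the median correction is +9.7 kcal/mol, four in five from +8.3 kcal/mol to +11.2 kcal/mol; this step's correction lies over that range. The rule to carry over: electronic barrier plus 9.7 kcal/mol gives the barrier in free energy, within 1.5 kcal/mol for at least four in five counted steps. Checked on this step itself: 76.2 kcal/mol from the rule, 78.7 kcal/mol from the calculation, a distance of 2.5 kcal/mol, outside the margin.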